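Look at the drawing with me: `N(c1c2ccn(c2[n:4]cn1)-c1cc(OC)ccc1)/N=C/c1ccncc1.C[CH2:3][Br:1]>>c1cc(/C=N/Nc2c3c([n+:4]([CH2:3]C)cn2)n(-c2cccc(c2)OC)cc3)ccn1.[Br-:1]`. What sits on the reacting atoms? In the bromoethane, C3 carries Br1, a methyl group and two hydrogens. In the substrate, N4 is a ring nitrogen with two neighbours: a ring carbon bearing one hydrogen, and a ring-fusion carbon bonded to the nitrogen that carries the methoxyphenyl group. And on the right of the arrow? N4-C3 is a new bond and N4 bears a formal positive charge, while C3-Br1 is lost and bromide stands alone. In kind, the step is a halide displacement at carbon by a pyridine-type ring nitrogen.

So what do you want to know? How high is the barrier of this step, and is "the barrier" one number or several? Keep in mind the setting: gas-phase electronic energy, with barriers counted from the separated molecules, except where stated. A neural network potential named OrbMol v2 gave both geometries and energies. In the calculation, the step has a 26.2 kcal/mol barrier above the isolated molecules, in electronic energy. The path was followed from a single starting conformer.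

Now change the kind of energy. What happens when you leave the bare electronic energy behind? The treatment of low modes after Grimme gives each vibration an entropy between that of a harmonic oscillator and that of a free rotor, closer to the rotor the softer the vibration, while zero-point energy and enthalpy stay harmonic. With that in place, free energy (low modes after Grimme, 1 atm and 298 K) instead of electronic energy raises the barrier measured from the isolated molecules by 13.3 kcal/mol. The step now shows a 39.5 kcal/mol barrier above the separated molecules, in free energy.

Next, from where do you count? With two partners, you have a second zero to consider. Take that second count, and the same saddle point shows a 34.0 kcal/mol barrier above the complex of the two partners, in electronic energy. How far apart are the two zeros? The electronic barrier is 7.8 kcal/mol higher from the partners' complex than from the separated molecules. The same count in free energy comes to a 34.2 kcal/mol barrier above the partners' complex, in free energy. The potential was built to copy ωB97M-V with def2-TZVPD.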